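Look at the drawing with me and ask what sits on the reacting atoms: `C/[CH:8]=[N:9]/O.N[CH2:2][NH2:1]>>[H]/[N:1]=[CH:2]\N.C[CH2:8][NH:9]O`. C8 carries a methyl group and one hydrogen, and N9, its double-bond partner, carries a hydroxyl group. C2 carries two hydrogens, H2 among them, and an amino group beside N1, which itself bears H1 and one further hydrogen. A class here gathers steps in which the same bonds change; in this step a carbon-hydrogen bond forms, a hydrogen-nitrogen bond forms, a carbon-hydrogen bond breaks, a hydrogen-nitrogen bond breaks, a carbon-nitrogen single bond becomes a double bond and a carbon-nitrogen double bond becomes a single bond; its fellow members are steps that start from two molecules, from a public data set, recomputed here. In the steps of one class the same bonds change and the same ones share an atom; the members have at most 9 non-hydrogen atoms.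

What are you looking at? The molecule on the left is an oxime, with its carbon-nitrogen double bond between C8 and N9. The other molecule is a diamine: one carbon, C2, holding two amino groups. Which bonds change? C2-H2 breaks and H2-C8 forms, which hands H2 to the carbon of the oxime. N1-H1 breaks and H1-N9 forms, which hands H1 to its nitrogen. C2-N1 rises to a double bond, and C8-N9 drops to a single bond. At the saddle point the reacting atoms C2, H2, C8, N9, H1 and N1 form a ring of six atoms. And what is new in the products? On one side stands an amidine, whose new double bond joins C2, now bearing one hydrogen and the amino group, to N1, now bearing one hydrogen. On the other stands a hydroxylamine, with C8 now bearing two hydrogens and the methyl group, and N9 bearing the former H1 and the hydroxyl group.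

Gas phase, electronic energies, barriers from the separated molecules; the geometries come from B3LYP-D3(BJ)/def2-SVP. This step's barrier reads 29.3 kcal/mol at B3LYP-D3(BJ)/def2-SVP and 41.3 kcal/mol at ωB97M-V/def2-TZVP, a move by +12.0 kcal/mol. Eight of ten of the 33 steps of its class computed alike show a move between +10.0 kcal/mol and +12.0 kcal/mol, with a median of +10.6 kcal/mol: this step lies at the upper edge of that span. Take the barrier at B3LYP-D3(BJ)/def2-SVP of a next step computed alike and add the median of its class; the barrier at ωB97M-V/def2-TZVP should lie within 1.4 kcal/mol of that: it held in eight of ten or more of these steps. Taken as it is, this step's barrier at B3LYP-D3(BJ)/def2-SVP misses the one at ωB97M-V/def2-TZVP by 12.0 kcal/mol; once the median is added the distance is 1.4 kcal/mol (the sum: 39.9 kcal/mol): within the allowance. This step belongs to the 33 steps counted.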